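`C[C@@:3]1(CO)[CH:4]=[CH:5][CH2:6]1`

Two groups sit on C3 of the reactant `C[C@@:3]1(CO)[CH:4]=[CH:5][CH2:6]1`, a methyl group and a hydroxymethyl group, while its ring neighbours C4 and C6 carry only hydrogen. The product is drawn as `C/[C:3](CO)=[CH:4]/[CH:5]=[CH2:6]`. As drawn, from left to right, this step is an electrocyclic ring opening of a cyclobutene. The reactant contains a four-membered carbocycle made up of C3, C4, C5 and C6. C3 is a quaternary carbon and a stereocentre, with single bonds to the methyl carbon, the hydroxymethyl carbon, C4 and C6. C4 and C5 share the double bond of the ring and bear one hydrogen each. C6 is a methylene group, joined by single bonds to C3 and C5. The oxygen of the hydroxymethyl group stands one carbon away from C3. Reactant and product each hold six carbon atoms and one oxygen atom, so the step is an isomerisation. C3-C6 breaks. C3-C4 rises to a double bond. C5-C6 rises to a double bond. C4-C5 drops to a single bond. The methyl and hydroxymethyl groups stay on C3, and no bond to hydrogen or oxygen stands among the changes. New in the product is an open-chain conjugated diene: C3 is an alkene carbon bearing both groups and is no longer a stereocentre, C6 is a terminal methylene end, and the new C3-C4 double bond has a defined configuration as drawn, with the methyl group trans to C5. Counted from the reactant at its lowest located minimum; in this class one molecule passes through the saddle point; all at B3LYP-D3(BJ)/def2-SVP in the gas phase, the geometries and harmonic frequencies too. Vibrations keep half a quantum each even at absolute zero: the zero-point energy; its change on the way to the saddle point goes into the barrier. The barrier goes from 33.9 kcal/mol in electronic energy to 32.1 kcal/mol with zero-point energy: by -1.8 kcal/mol. Four in five of 208 counted reactions of the class show a correction from -2.1 kcal/mol to -1.6 kcal/mol, median -1.8 kcal/mol. A margin of 0.3 kcal/mol around the electronic barrier less 1.8 kcal/mol took in at least four in five of these reactions: keep it for a further reaction. Here: 32.1 kcal/mol with the median correction, 32.1 kcal/mol by the calculation: 0.0 kcal/mol apart, inside the margin.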